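`C[c:3]1[n:7][n:2][n:1](-c2cc(F)cc(F)c2)[n:5]1`

Read off the structures as drawn, a methyl group sits on C3 and a difluorophenyl group sits on N1: `C[c:3]1[n:7][n:2][n:1](-c2cc(F)cc(F)c2)[n:5]1>>C[C:3]#[N+:5][N-:1]c1cc(F)cc(F)c1.[N:7]#[N:2]`.

The step drawn here, read from left to right, is a loss of dinitrogen from a 2,5-disubstituted tetrazole to a nitrile imine.

What is the reactant, and how are its reacting atoms joined? It is one neutral molecule built on a ring of five members, one carbon and four nitrogens. Walking round the ring from C3, the atoms come in the order N7, N2, N1, N5, and then C3 again. C3 therefore has two ring nitrogens as neighbours, N7 and N5, and its third neighbour is the methyl carbon. N1 stands between N2 and N5 and is the one ring nitrogen with a substituent. N2, N5 and N7 carry no group at all. The two fluorine atoms stand on the phenyl ring, each meta to the carbon bound to N1.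

Which bonds are cut? Two bonds break, C3-N7 and N1-N2, and both lie in the ring. They share no atom. On one side of them stand N7 and N2; on the other stand C3, N5 and N1. The ring is thus cut into a piece of two atoms and a piece of three atoms.

What is new in the products? The five-membered ring is gone, and one molecule has become two. N2-N7 rises to a triple bond, and these two atoms are now free dinitrogen. In the open chain, C3-N5 rises to a triple bond, N5 bears a positive formal charge and N1 bears a negative one. C3 still holds its methyl group and N1 its difluorophenyl group, and the two formal charges leave this chain neutral overall.

Both barriers count from the reactant at its lowest located minimum, at B3LYP-D3(BJ)/def2-SVP, with geometries and harmonic frequencies of that level, as an ideal gas at 298.15 K and 1 atm; in this class one molecule passes through the saddle point. The Gibbs free energy of activation is the electronic barrier plus the changes in zero-point energy and thermal enthalpy, plus the entropy term, which is minus the temperature times the change in entropy. The barrier goes from 37.6 kcal/mol in electronic energy to 33.5 kcal/mol in free energy: by -4.1 kcal/mol. One molecule keeps its translation and nearly all its rotation: the entropy term alone comes to -1.2 kcal/mol. 197 reactions counted for the class: a median correction of -4.7 kcal/mol, four in five between -5.0 kcal/mol and -4.1 kcal/mol; here it lies at the upper end of that range. For a further reaction of the class: its electronic barrier less 4.7 kcal/mol, margin 0.6 kcal/mol: enough in at least four of five counted reactions. What the median correction gives here, 32.9 kcal/mol, misses the computed 33.5 kcal/mol by 0.6 kcal/mol: inside the margin.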